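`CS[C:3](=[S:7])[O:4][c:6]1cccc(C(C)C)c1`

C6-S7 has to be made and C6-O4 has to be broken in `CS[C:3](=[S:7])[O:4][c:6]1cccc(C(C)C)c1>>CS[C:3]([S:7][c:6]1cccc(C(C)C)c1)=[O:4]`. As drawn, from left to right, this step is a 1,3 shift of an aryl group from oxygen to sulfur in O-aryl thiono compounds. The reactant is a neutral molecule with one ring, a benzene ring. C3 stands outside that ring and carries three groups: a methylthio group, a double bond to S7 and a single bond to O4. O4 is the bridge between C3 and the ring, and its partner in the ring is C6. Counted along the chain, S7 and C6 stand three bonds apart, through C3 and O4. C6 bears no hydrogen, and both ring carbons next to it are plain ring carbons with one hydrogen each. An isopropyl group stands on the ring in the meta position to C6. In the product S7 is the new bridge between C3 and C6. O4-C3 rises to a double bond, C3-S7 drops to a single bond, and O4 now bears C3 alone. Counted from the reactant at its lowest located minimum: electronic energies, gas phase, geometries from B3LYP-D3(BJ)/def2-SVP throughout. This step's barrier reads 40.5 kcal/mol at B3LYP-D3(BJ)/def2-SVP and 38.1 kcal/mol at B3LYP-D3(BJ)/def2-TZVP, a move by -2.4 kcal/mol. In its class 253 steps are computed alike, median move -2.3 kcal/mol; between -2.5 kcal/mol and -1.9 kcal/mol fall eight of ten moves: this step lies inside that span. For a next step of this class computed alike, add the class's median to its barrier at B3LYP-D3(BJ)/def2-SVP and allow 0.4 kcal/mol either way for the barrier at B3LYP-D3(BJ)/def2-TZVP: for eight of ten or more of the counted steps the allowance was enough. Before anything is added, this step's two barriers stand 2.4 kcal/mol apart; after the median is added the sum, 38.2 kcal/mol, stands 0.1 kcal/mol away, within the allowance. This step belongs to the 253 steps counted.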